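Start with what hangs on the atoms that react. In `COC(=O)[CH:4]=[N+:1]=[N-:9]`, C4 carries one hydrogen and a methyl ester group, with the ester's carbonyl carbon right next to it. C4 is also double-bonded to N1, which is double-bonded in turn to N9 at the end of the chain. As drawn, N1 has a formal positive charge and N9 a formal negative one. In `CN(C)[C:6]#[N:7]`, C6 carries a dimethylamino group and is joined by a triple bond to N7, and N7 has no other substituent. The whole change as drawn is `COC(=O)[CH:4]=[N+:1]=[N-:9].CN(C)[C:6]#[N:7]>>COC(=O)[C@H:4]1[N:1]=[N:9][N:7]=[C:6]1N(C)C`.

The step drawn here, read from left to right, is a 1,3-dipolar cycloaddition of a diazo compound to a nitrile.

Now take the drawing apart, atom by atom. Two new bonds appear between the partners. C4-C6 forms, joining the ester-bearing carbon to the amino-bearing carbon. N9-N7 forms, joining the end of the diazo chain to the nitrile nitrogen. Those two links close a ring made of C4, N1, N9, N7 and C6, and the ester and the dimethylamino group stay where they were, now on adjacent ring atoms.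

Three bonds already present are also involved. C4-N1 drops to a single bond. C6-N7 goes from a triple bond to a double bond. N1-N9 is drawn as a double bond on both sides of the arrow, so the drawing alone leaves that bond looking untouched. No bond is marked as breaking outright: every atom of both starting molecules ends up in the one product.

Bookkeeping at the two carbons is easy to follow. C4 ends with four single bonds, to its hydrogen, the ester carbon, N1 and C6, and the product is drawn with a defined configuration there. C6 ends bound to the dimethylamino nitrogen and C4, and double-bonded to N7. The formal charges on N1 and N9 are gone in the product as drawn. At the saddle point, the reacting atoms form a ring of five atoms, and the ester's carbonyl group is s-trans to the reacting C4-N1 double bond.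

At B3LYP-D3(BJ)/def2-SVP in the gas phase: electronic energies, counted from the complex of the two partners; a bond's progress is the share made of its change in Wiberg bond order between the path's two ends. 29.1 kcal/mol is the barrier, -8.2 kcal/mol the reaction energy. The saddle point in numbers: C4-C6 2.08 Å (bond order 0.40) and N9-N7 2.16 Å (bond order 0.32). At the saddle point the two forming bonds have come 35% of their way on the mean; its class, 53 steps computed alike, has a median of 33%, with eight of ten from 28% to 37%: this step lies inside that span. Up to a reaction energy of -10.0 kcal/mol, their median, these steps make up the more downhill half, with saddle points at a median of 31%; the other half at 36%: in this class the bonds have come less far at the saddle points of the more downhill steps; this step is of the less downhill half. Three classes, computed alike and ordered by their median reaction energies, each with that median and, behind it, the median of how far the bonds have come at its saddle points: 33 steps of the kind a transfer of two hydrogens from a dihydroarene to an alkene, drawn as one step: -39.0 kcal/mol, 40%; 450 steps of the kind a 1,3-dipolar cycloaddition of a sulfine (a thiocarbonyl oxide) to an alkene: -32.0 kcal/mol, 37%; this step's own class, 53 steps: -10.0 kcal/mol, 33%. In 55 of every 100 steps of this step's class the bond that stands in C4-C6's place is further along at the saddle point than the one in N9-N7's, in 0 the other way round; in 45 the two are level or no call can be made; for this step no call can be made. Eight of ten or more of the steps of this step's class keep within 5 points of its median; allow for as much on a next step of the class; less far the more downhill that next step is. At the more reliable ωB97M-V/def2-TZVP the median reaction energy for the 1,3-dipolar cycloaddition of a sulfine to an alkene would be about -28 kcal/mol in place of -32.0 kcal/mol.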